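I start with what the forecaster could see. It had the two drawn molecules, the list of bonds that change, the level and the medium. It had no number from any calculation. I put myself in the same seat and read the structures.

To name things: partner A is `CC(C)(C)OC(=O)[CH:1]=[N+:6]=[N-:2]`, which bears C1, N2 and N6, and partner B is `[CH2:7]=[CH:8]SC`, which bears C7 and C8. In partner A, C1 carries the ester group and a hydrogen, and it is joined to N6, which is joined to the terminal N2. In partner B, C8 carries the methylthio group and C7 is a plain methylene end. The product is a ring of five atoms. C1-C8 forms. N2-C7 forms. That closes the ring through C1, N6, N2, C7 and C8.

Now the forecaster's reasoning, kept short. The forecaster reasoned that the ester group on C1 would pull down the frontier orbitals of partner A. It reasoned that N2 would then be the electrophilic end. The forecaster thought the sulfur lone pair would push electron density onto C7. The contact between N2 and C7 was therefore expected to be the tighter of the two at the saddle point. The C1-C8 contact was expected to stay longer, since the forecaster thought sulfur could carry positive charge growing on C8. For the barrier, the forecaster assumed a moderate climb for this pairing, and it expected the start from the complex to add something on top. The forecaster argued that two new sigma bonds bought with pi bonds should release much energy. From that it expected an early saddle point, with both new bonds still long.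

That is the forecast. I go on to the calculation, geometry first. I take the carbon-carbon contact to begin with. The optimised saddle point has a C1-C8 distance of 2.29 Å at the transition state. On this length, the forecast of 2.40 Å for C1-C8 was 0.11 Å too long, which counts as a hit. For scale, the finished bond shows a C1-C8 distance of 1.55 Å at the product end of the path.

Next the nitrogen-carbon contact. Here the saddle point has an N2-C7 distance of 2.10 Å at the transition state. The forecast of 2.22 Å for N2-C7 was 0.12 Å too long, which counts as a hit. The finished ring has an N2-C7 distance of 1.48 Å at the product end of the path. The stationary point itself carries a single imaginary frequency of 477i cm-1.

Now I need an energy, and a convention for it. From here on, energies are given in electronic energy at ωB97M-V/def2-TZVP//B3LYP-D3(BJ)/def2-SVP in the gas phase, unless something else is named, and a barrier is counted from the complex of the two partners. I look at the cost of bending the partners. In the calculation, the 25.5 kcal/mol of electronic energy to distort partner A, the 9.9 kcal/mol of electronic energy to distort partner B and the electronic interaction energy of -21.7 kcal/mol between them add up to the barrier of 13.7 kcal/mol in electronic energy above the separated molecules at B3LYP-D3(BJ)/def2-SVP in the gas phase. The comparison I want is plain: the electronic distortion energy of partner B at B3LYP-D3(BJ)/def2-SVP in the gas phase, 9.9 kcal/mol, is smaller than that of partner A, 25.5 kcal/mol.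

Then the climb from the complex. The calculation gives a 25.6 kcal/mol barrier in electronic energy above the complex of the two partners at ωB97M-V/def2-TZVP//B3LYP-D3(BJ)/def2-SVP in the gas phase. As to the height, the blind forecast of 16.5 kcal/mol for the barrier in electronic energy above the complex of the two partners at ωB97M-V/def2-TZVP//B3LYP-D3(BJ)/def2-SVP in the gas phase was 9.1 kcal/mol too low. The other end of the path lies at a reaction energy of -26.4 kcal/mol in electronic energy between the minima at the two ends of the path at ωB97M-V/def2-TZVP//B3LYP-D3(BJ)/def2-SVP in the gas phase.

What remains is the place of the saddle point along the way. How far have the two new bonds come? I need bond orders for that, and a definition: charges are IAO charges and bond orders are Wiberg bond orders in the IAO basis, at B3LYP-D3(BJ)/def2-SVP. For the carbon-carbon bond, C1-C8 stands at 36% of its change in bond order at the transition state. For the nitrogen-carbon bond, N2-C7 stands at 41% of its change in bond order. I also note that on average the two forming bonds stand at 38% of their change in bond order. Concerning the position, the blind forecast that the transition state would be early holds: the transition state is early.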